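In `COC(=O)[C:4](C#N)=[N+:6]=[N-:5]`, C4 carries a methyl ester group and a cyano group and is doubly bonded to N6, the middle nitrogen of the diazo unit, which bears the formal positive charge; N5, at the end of that unit, bears the formal negative charge. In `NC(=O)[CH:3]=[CH2:9]`, C3 carries a primary amide group and one hydrogen, and C9, doubly bonded to it, is a methylene end with two hydrogens. The reaction as drawn is `COC(=O)[C:4](C#N)=[N+:6]=[N-:5].NC(=O)[CH:3]=[CH2:9]>>COC(=O)[C@@:4]1(C#N)[N:6]=[N:5][C@@H:3](C(N)=O)[CH2:9]1`. As drawn, from left to right, this step is a 1,3-dipolar cycloaddition of a diazo compound to an alkene.

Each carbon of the alkene meets one end of the three-atom diazo unit. Two bonds form, and both run between the two molecules. C4-C9 joins the carbon bearing the ester and cyano groups to the methylene end of the alkene. N5-C3 joins the terminal nitrogen to the carbon bearing the amide group. C4-N6 drops to a single bond, and C9-C3 drops to a single bond. N6-N5 is drawn as a double bond on both sides of the arrow, while the formal charges on N6 and N5 are absent from the product. Nothing leaves: the product holds every atom of both reactants, and each hydrogen stays on the atom that bore it. The ester, cyano and amide groups take no part in the bond changes as drawn. What is new in the product is a ring of five atoms, in which C4 bears the ester and cyano groups and C3 bears the amide group and its hydrogen, each now with one ring bond to carbon and one to nitrogen. C4 and C3 are drawn as stereocentres, each with a defined configuration.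

Counted from the separated molecules: electronic energies, gas phase, geometries from B3LYP-D3(BJ)/def2-SVP throughout. From B3LYP-D3(BJ)/def2-SVP to ωB97M-V/def2-TZVP this step's barrier goes from 9.9 kcal/mol to 16.2 kcal/mol: by +6.3 kcal/mol. The class's own record, 633 steps computed alike: a median move of +4.0 kcal/mol, eight of ten from +3.2 kcal/mol to +5.8 kcal/mol: this step lies over the upper end of that span. For a next step of this class computed alike: add the class's median to the barrier at B3LYP-D3(BJ)/def2-SVP and allow for 1.8 kcal/mol: so near the sum came to the barrier at ωB97M-V/def2-TZVP in eight of ten or more of these steps. For this step the sum is 13.9 kcal/mol and the barrier at ωB97M-V/def2-TZVP 16.2 kcal/mol: 2.3 kcal/mol apart, outside the allowance.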